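`CC[c:5]1[n:8][n:9][n:6](C)[n:7]1`

An ethyl group sits on C5 and a methyl group on N6. N7 stands between C5 and N6 in the ring, while N8 and N9 are joined to each other on the opposite side. The reaction as drawn is `CC[c:5]1[n:8][n:9][n:6](C)[n:7]1>>CC[C:5]#[N+:7][N-:6]C.[N:8]#[N:9]`.

As drawn, from left to right, this step is a loss of dinitrogen from a 2,5-disubstituted tetrazole to a nitrile imine.

C5-N8 and N6-N9 break, N8 and N9 leave as dinitrogen, and C5, N7 and N6 stay joined. On the right of the arrow the ethyl group still sits on C5 and the methyl group on N6.

The forecaster reasoned that breaking the two ring bonds would cost the ring its whole stabilisation before the triple bond of dinitrogen could pay anything back. It expected neither the ethyl group nor the methyl group to assist the ring opening.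

The forecaster judged N6-N9 the weaker of the two bonds. It reasoned that lone pairs on adjacent nitrogens would repel each other. It expected C5-N8 to be stiffer, so N6-N9 should change earlier along the path and C5-N8 should follow.

The forecaster expected the ring's stabilisation to go early and the triple bond of dinitrogen to be complete only late; it concluded that the transition state would be central. The forecaster pictured a single transition state and one continuous stage with no intermediate on the way.

Now the path itself. Energies are given in electronic energy at B3LYP-D3(BJ)/def2-SVP in the gas phase, unless something else is named, and a barrier is counted from the minimum at the reactant end of the path. The charges are IAO charges and the bond orders are of Wiberg's kind, in the IAO basis. The bonds to look at are C5-N8 and N6-N9: in the calculation, 3% into the stretch of the path in which the bonds change, the electronic energy at B3LYP-D3(BJ)/def2-SVP in the gas phase stands at 10.4 kcal/mol above the minimum at the reactant end of the path; C5-N8 is 1.37 Å long (bond order 1.28), N6-N9 is 1.45 Å long (1.16).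

Do C5-N8 and N6-N9 change together or one after the other? The blind forecast that N6-N9 would change before C5-N8 along the path stays open: the calculation does not settle it.

And the shape of the path? The forecast that the path would run in one stage holds: along the path the bonds change in one stage.

Where does the transition state lie? The transition state comes at 56% of the stretch of the path in which the bonds change. The blind forecast that the transition state would be central does not hold: the two breaking bonds have made 68% of their change in bond order at the transition state, on average: by that measure (under 40% early, over 60% late) it is late; where it lies on the way, in per cent of the stretch, is another measure.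

How high is the transition state? The calculation arrives at a barrier of 51.0 kcal/mol in electronic energy above the minimum at the reactant end of the path at ωB97M-V/def2-TZVP//B3LYP-D3(BJ)/def2-SVP in the gas phase. Beside it stands a barrier of 44.1 kcal/mol in electronic energy above the minimum at the reactant end of the path at B3LYP-D3(BJ)/def2-SVP in the gas phase. The blind forecast of 45.0 kcal/mol for the barrier in electronic energy above the minimum at the reactant end of the path at B3LYP-D3(BJ)/def2-SVP in the gas phase was 0.9 kcal/mol too high, which counts as a hit.

Look again at C5-N8 and N6-N9: 74% into the stretch of the path in which the bonds change, the electronic energy at B3LYP-D3(BJ)/def2-SVP in the gas phase stands at 39.4 kcal/mol above the minimum at the reactant end of the path; C5-N8 is 2.12 Å long (bond order 0.21), N6-N9 is 2.29 Å long (0.18).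

The point at 74% of that stretch is not the path's end: its energy stands 14.5 kcal/mol above the minimum at the product end of the path. The step as a whole has a reaction energy in electronic energy between the minima at the two ends of the path at B3LYP-D3(BJ)/def2-SVP in the gas phase that comes to 24.9 kcal/mol.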